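The forecaster thought of the ketene carbon at the first sight of the two structures. The step in question is `C[C:7](=[O:4])[C:9](c1ccco1)=[C:5]=[O:10].[CH2:1]=[O:3]>>C[C:7]1=[C:9](c2ccco2)[C:5](=[O:10])[O:3][CH2:1][O:4]1`. As drawn, from left to right, this step is a [4+2] cycloaddition of an alpha-oxoketene with a carbonyl compound to a 1,3-dioxin-4-one. Partner A is `C[C:7](=[O:4])[C:9](=[C:5]=[O:10])c1ccco1`, which bears O4, C5, C7, C9 and O10, and partner B is `[CH2:1]=[O:3]`, which bears C1 and O3. In partner A, C7 carries a methyl group and the carbonyl oxygen O4, and a single bond joins C7 to C9. C9 carries a furan ring, and C5 stands between C9 and O10 with a double bond to each. Partner B has one double bond, C1-O3. Two bonds form, O4-C1 and C5-O3. C7-C9 rises to a double bond, while O4-C7, C9-C5 and C1-O3 each drop to a single bond. C5-O10 is drawn double on both sides. The drawn product holds a six-membered ring with two oxygen atoms in it. In the product, C1 is a methylene carbon between O3 and O4, and C5 bears O3 and O10. C7 keeps its methyl group and C9 keeps its furan ring, both now on the new double bond.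

The forecaster pictured partner A as a four-atom unit from O4 through C7 and C9 to C5. It reasoned that C5 would be strongly electrophilic and the natural point of attack for a lone pair of O3. It thought that O4 would reach C1 through its own lone pairs only once that contact had advanced. The forecaster expected C5-O3 to be the shorter new bond at the transition state and O4-C1 to be still long. The forecaster argued that the bonding changes could run largely in the plane through lone pairs, so the barrier should be kept down. It judged that the furan ring on C9 would damp the electrophilicity of C5 and raise the barrier. The forecaster reasoned that turning a cumulene into two strong single bonds and a normal carbonyl should release a great deal of energy, so the transition state should lie early on the path.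

The calculation now takes over from the structures. What follows is electronic energy at ωB97M-V/def2-TZVP on geometries from B3LYP-D3(BJ)/def2-SVP in the gas phase wherever nothing else is named, with each barrier counted from the separated molecules. The optimised saddle point between the two ends of the step has a single imaginary frequency of 184i cm-1. Its height comes out as a 3.7 kcal/mol barrier in electronic energy above the separated molecules at ωB97M-V/def2-TZVP//B3LYP-D3(BJ)/def2-SVP in the gas phase. The blind forecast of 10.0 kcal/mol for the barrier in electronic energy above the separated molecules at ωB97M-V/def2-TZVP//B3LYP-D3(BJ)/def2-SVP in the gas phase lies 6.3 kcal/mol over the calculated value. Past the saddle point stands the product, and the whole step comes with a -37.0 kcal/mol reaction energy in electronic energy between the separate, relaxed molecules of the two sides at ωB97M-V/def2-TZVP//B3LYP-D3(BJ)/def2-SVP in the gas phase.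

How much does each partner pay to take on its shape at the saddle point? The electronic distortion energy of partner B at B3LYP-D3(BJ)/def2-SVP in the gas phase, 1.4 kcal/mol, is smaller than that of partner A, 11.9 kcal/mol. Set against that cost is an electronic interaction energy of -13.0 kcal/mol between the two distorted partners at the transition state at B3LYP-D3(BJ)/def2-SVP in the gas phase. Turning to the frontier orbitals, partner A has the HOMO of partner A at -6.4 eV at B3LYP-D3(BJ)/def2-SVP and the LUMO of partner A at -1.7 eV at B3LYP-D3(BJ)/def2-SVP. Partner B has the HOMO of partner B at -7.4 eV at B3LYP-D3(BJ)/def2-SVP and the LUMO of partner B at -1.3 eV at B3LYP-D3(BJ)/def2-SVP. Across the two partners, the gap from the HOMO of partner A to the LUMO of partner B at B3LYP-D3(BJ)/def2-SVP, 5.1 eV, is smaller than the gap from the HOMO of partner B to the LUMO of partner A at B3LYP-D3(BJ)/def2-SVP, 5.7 eV.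

The two new bonds are the next question. In the optimised structure, the bond to the carbon of partner B shows an O4-C1 distance of 2.15 Å at the transition state. The forecast of 2.30 Å for O4-C1 is 0.15 Å longer than the calculated value and counts as a hit. The bond to the ketene carbon shows a C5-O3 distance of 2.15 Å. The forecast of 1.85 Å for C5-O3 is 0.30 Å shorter than the calculated value. The guess that C5-O3 would be the shorter new bond at the transition state does not hold, as the two distances come out the same. The product carries an O4-C1 distance of 1.41 Å at the product end of the path and a C5-O3 distance of 1.38 Å.

The bond orders are of Wiberg's kind, in the IAO basis and the charges are IAO charges, at B3LYP-D3(BJ)/def2-SVP. For the two new bonds, the bond order of O4-C1 at the transition state, 0.19, and that of C5-O3, 0.17, are about the same. The bonds of the old frameworks at the same point show a C7-C9 bond order of 1.13 at the transition state, an O4-C7 bond order of 1.67 and a C9-C5 bond order of 1.42. The two remaining carbon-oxygen bonds show a C1-O3 bond order of 1.75 and a C5-O10 bond order of 2.08. Within the motion across the saddle point, O4-C1 makes up 32% of the stretching of the two forming bonds in the imaginary mode, and C5-O3 makes up 68% of the stretching of the two forming bonds in the imaginary mode. Along the path the bonds change in one stage, and along the path O4-C1 and C5-O3 change together. At the transition state, O4-C1 and C5-O3 are about equally far along, with a synchronicity of 0.98 at the transition state. Measured by bond order, O4-C1 has made 18% of its change in bond order at the transition state, and C5-O3 has made 17% of its change in bond order. On the position of the saddle point along the path, the blind forecast that the transition state would be early holds: the transition state is early.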